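New bonds to make, read off `CC(C)[N:1]=[N+:4]=[N-:2].C/[CH:7]=[CH:6]/C=O>>CC(C)[N:1]1[N:4]=[N:2][C@@H:7](C)[C@@H:6]1C=O`: N1-C6 and N2-C7. The step drawn here, read from left to right, is a 1,3-dipolar cycloaddition of an azide to an alkene. On the left, `CC(C)[N:1]=[N+:4]=[N-:2]` is isopropyl azide. Its chain of three nitrogens runs N1, N4, N2: N1 carries the isopropyl group through that group's central carbon, N4 bears the formal plus charge and N2 bears the formal minus charge. The partner `C/[CH:7]=[CH:6]/C=O` is crotonaldehyde, drawn trans across C6-C7. C6 carries the aldehyde group, C7 carries a methyl group, and each of the two also has one hydrogen. On the right stands a single molecule, `CC(C)[N:1]1[N:4]=[N:2][C@@H:7](C)[C@@H:6]1C=O`, a neutral five-membered ring of N1, N4, N2, C7 and C6. Nothing breaks outright: N1-N4 drops to a single bond and C6-C7 drops to a single bond. The one double bond of the product ring is N4-N2, and the formal charges of the azide are gone. N1 has three single bonds, to N4, to C6 and to the isopropyl carbon. Both ring carbons are stereocentres as drawn. Both levels are run on one set of geometries, from B3LYP-D3(BJ)/def2-SVP; reaction energies are differences between the separate, relaxed molecules of the two sides; the comparison is of electronic energies in the gas phase. At B3LYP-D3(BJ)/def2-SVP this step's reaction energy is -23.6 kcal/mol; at B3LYP-D3(BJ)/def2-TZVP it is -16.7 kcal/mol: a shift of +6.9 kcal/mol. Among the 636 steps counted for this class, the median shift is +6.8 kcal/mol, with eight of ten between +6.1 kcal/mol and +8.1 kcal/mol; among those counted, this step lies inside that span. Given a further step of the class, the class's rule gives its reaction energy at B3LYP-D3(BJ)/def2-TZVP as the one at B3LYP-D3(BJ)/def2-SVP plus 6.8 kcal/mol, usually to within 1.3 kcal/mol, as far as that span reaches from the median; such a margin covers the move from one level to the other and says nothing of the error left at the second. Applied to this step, the rule turns -23.6 kcal/mol into -16.8 kcal/mol (plus 6.8 kcal/mol); at B3LYP-D3(BJ)/def2-TZVP the calculation gives -16.7 kcal/mol, 0.1 kcal/mol away, inside the margin.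

How often such an estimate holds was counted on some computed cases of the class; for further cases it may hold less often.

On the same geometries the more reliable ωB97M-V/def2-TZVP gives this step a reaction energy of -27.4 kcal/mol.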